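What sits on and next to the reacting atoms of this step? The step as drawn is `N[C:8]1=[N:7][C:5](=O)[C:2](O)(O)N1>>N[C:8]1([N:7]=[C:5]=O)N[C:2]1(O)O`. What is called its class here: steps of two public data sets, computed anew, whose bonds form, break and change in order between the same elements and in the same pattern as this one's.

What is the reactant? It is a five-membered ring made of C2, C5, N7, C8 and one unlabelled nitrogen that carries a hydrogen. C8 bears an amino group outside the ring, is double-bonded to N7 and single-bonded to the unlabelled ring nitrogen, so all three neighbours of C8 are nitrogens. C5 is a carbonyl carbon, bonded to N7 on one side and to C2 on the other. C2 bears two hydroxyl groups on the one carbon and is bonded to C5 and to the unlabelled ring nitrogen.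

Which bonds change? C2-C5 breaks, and the five-membered ring is open at that point. C2-C8 forms, a new bond from the carbon with the two hydroxyl groups to the carbon with the amino group. C5-N7 rises to a double bond. C8-N7 drops to a single bond. At the saddle point the reacting atoms form a ring of four atoms: C2, C5, N7 and C8.

What is new in the product? It holds a three-membered ring of C2, C8 and the unlabelled nitrogen. C8 now has four single bonds, to C2, the amino group, the ring nitrogen and N7. N7 and C5 belong to an isocyanate group on C8, with C5 double-bonded to both N7 and its oxygen.

Both barriers are electronic energies in the gas phase, counted from the minimum at the reactant end of the path, on geometries from B3LYP-D3(BJ)/def2-SVP. 79.3 kcal/mol at B3LYP/def2-SVP, 79.2 kcal/mol at B3LYP-D3(BJ)/def2-SVP: this step's barrier moves by -0.1 kcal/mol between the two. For that change the class's median is -0.6 kcal/mol over 135 steps computed alike; eight of ten lie between -1.4 kcal/mol and +0.3 kcal/mol; this step lies inside that span. In eight of ten or more of these steps the class's median, added to the barrier at B3LYP/def2-SVP, gave the barrier at B3LYP-D3(BJ)/def2-SVP to within 0.9 kcal/mol: on a next step of the class computed alike allow for that much. For this step the sum is 78.7 kcal/mol and the barrier at B3LYP-D3(BJ)/def2-SVP 79.2 kcal/mol: 0.5 kcal/mol apart, within the allowance; without the median added the miss is 0.1 kcal/mol; this step is itself among the 135 steps counted.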